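Begin from the drawings and believe nothing they do not show. `[H]/[N:9]=[CH:6]\C=C` and `C=[N:5][NH:4]C` stand on the left of the first reaction. `C=N[CH:10]=[O:1]` and `[CH3:11][CH:12]=[CH2:3]` stand on the left of the second reaction.

Take the molecules of the first reaction one at a time. The molecule with N9 is a small imine: N9 carries one hydrogen and is doubly bound to C6, and C6 carries one hydrogen and a vinyl group. Its partner holds a single bond between two nitrogens, N4-N5. N5 is doubly bound to a methylene end, and N4 carries one hydrogen and a methyl group. Three double bonds stand on this side of the arrow, and neither molecule has a ring.

In the second reaction the molecule with O1 bears a formyl group: C10 is doubly bound to O1 and carries one hydrogen. C10 also sits on the nitrogen of an imine whose other end is a methylene group. Its partner is propene: C11 is the methyl carbon and holds H11, and C12 is the central carbon, doubly bound to the terminal carbon C3. Here too three double bonds stand on the left, and neither molecule has a ring.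

What has to change to reach the right-hand sides? On the right of the first reaction stands `C=C[CH:6]([NH:9][N:5]=C)[NH:4]C`. In this product C6 holds the vinyl group, its hydrogen, N4 and N9. Two new bonds are needed: N4-C6 forms and N5-N9 forms. One bond has to go: N4-N5 breaks. C6-N9 drops to a single bond. Read atom by atom, N4 with its methyl group and its hydrogen has left N5 for C6, and N5 with its methylene end has taken up N9. N4, N5, N9 and C6, the reacting atoms, form a ring of four atoms at the transition state. The hydrogens on N4 and N9 stay where they are, and the changing bonds include no bond to hydrogen. What stands at the end that was absent at the start? A carbon carrying two nitrogens, and a bond between two nitrogens that is a new pair of atoms. The vinyl group, the methyl group and the double bond from N5 to its methylene carbon pass through untouched. Two double bonds remain, and the product has no ring.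

On the right of the second reaction stands `C=N[CH:10]1[O:1][CH2:3][CH2:12][CH2:11]1`. Its ring has five atoms, C10, O1, C3, C12 and C11: four carbons and one oxygen. Three new bonds are needed: C11-C10 forms, C3-O1 forms and C12-H11 forms. One bond has to go: C11-H11 breaks. C10-O1 drops to a single bond, and C12-C3 drops to a single bond. H11 thus passes from the methyl carbon C11 to the central carbon C12 of the propene. With H11 among them, the reacting atoms form a ring of six atoms at the transition state. C11, C12 and C3 all end as methylene groups of the ring. C10 keeps its hydrogen and its imine nitrogen, and the imine stands outside the ring with its carbon-nitrogen double bond untouched, the one double bond left on the right.

Now lay the two side by side. Each begins with two molecules and ends with one. In each, a carbon that starts doubly bound to a nitrogen or an oxygen ends singly bound to two such atoms. In the first reaction that carbon is C6, with N4 and N9 on it. In the second reaction it is C10, with O1 and the imine nitrogen on it. Each drawing counts five carbons. Many things part them all the same. The first reaction holds three nitrogens; the second holds one nitrogen and one oxygen. The bond that breaks joins two nitrogens in the first reaction and a carbon to a hydrogen in the second. A new ring stands in the second product and none in the first. Count the bonds to hydrogen on each left-hand side. The first reaction has five on the imine and six on its partner, eleven in all. The second has three on the molecule with the formyl group and six on the propene, nine in all. Set side by side as drawn, one or more of the bonds that form or break in the second reaction end at a hydrogen atom, in the first reaction none does; both start from two molecules and end as one; the two are paired because their electronic barriers lie within 5.0 kcal/mol, their heavy atoms within three, they share no molecule and are not of one class.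

Each barrier is counted from the separated molecules; all stand at ωB97M-V/def2-TZVP on geometries from B3LYP-D3(BJ)/def2-SVP in the gas phase. A frequency calculation at B3LYP-D3(BJ)/def2-SVP gives the zero-point and thermal terms; the temperature is 298.15 K. Take the nitrogen exchange at the imine in turn, and then the closure of the oxygen ring. For the first reaction, in kcal/mol: 74.5 in electronic energy, 74.7 with zero-point energy, 74.0 as an enthalpy, 86.8 as a free energy (harmonic, 1 atm), 85.4 as a free energy (low modes after Grimme, 1 M). The barrier of the second reaction, kind by kind, in kcal/mol: 75.3 (electronic energy), 74.3 (with zero-point energy), 73.5 (enthalpy), 86.7 (free energy, harmonic, 1 atm), 84.9 (free energy, low modes after Grimme, 1 M).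

At 298.15 K a move of the standard state from 1 atm to 1 M takes 1.9 kcal/mol (RT ln 24.46) off both free-energy barriers: two molecules become one saddle point in each reaction. The low modes' treatment after Grimme moves the first reaction's barrier by +0.5 and the second's by +0.1 kcal/mol in the last step, apart from the standard state.

In electronic energy and in free energy (low modes after Grimme, 1 M) alike the two barriers lie within 1.0 kcal/mol of each other. Step by step, the first reaction's barrier less the second's changes by +1.2 with zero-point energy, by +0.1 on the way to enthalpy, by -0.4 on the way to free energy and by +0.4 kcal/mol in the last step: together +1.3 kcal/mol, from -0.8 kcal/mol in electronic energy to +0.5 kcal/mol in free energy (low modes after Grimme, 1 M); a plus raises the first reaction's barrier against the second's. No other step moves the gap as far as zero-point energy does; that step leads in 57 of every 100 pairs of this kind (a hydrogen at the changing bonds in one reaction alone; both from two molecules to one) drawn as this one is, computed alike, in which one step leads at all. Adding zero-point energy moves the second reaction's barrier by -1.0 and the first reaction's by +0.2 kcal/mol: the second reaction's step is the lower by 1.2 kcal/mol.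

The bond C11-H11 sits in the methyl group of the propene of the second reaction, next to the double bond between C12 and C3. Counted in the calculation, the first reaction has eleven modes above 2,500 cm-1 in the two separate molecules and eleven at the saddle point; the second has nine and eight; in both the first count equals the number of bonds to hydrogen atoms; in the second reaction one bond to hydrogen breaks, C11-H11, and one such mode is missing at the saddle point; in the first reaction none breaks and none is missing. Across the stretches of the bonds to hydrogen and everything else, of the two zero-point steps the modes above 2,500 cm-1 give -0.1 in the first reaction and -3.7 kcal/mol in the second, 3.6 kcal/mol apart, the lower in the second reaction; all other modes together give +0.3 in the first and +2.7 kcal/mol in the second. In our pair of the nitrogen exchange and the propene ring closure, as in 67 of 100 pairs of this kind, the reaction with a hydrogen among the atoms whose bonds form or break has the lower zero-point step; this share is counted over all pairs of the kind, and asks only which zero-point step is the lower. The modes above 2,500 cm-1 are the stretches of the bonds to hydrogen; in the second reaction the hydrogen whose bond breaks has no such stretch at the saddle point, and that stretch's zero-point energy comes off the barrier; the modes above 2,500 cm-1 put 3.6 kcal/mol between the two zero-point steps, and all other modes together take back 2.4 kcal/mol of it.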